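`C[C:1]#[N+:6][CH2-:9].CC(C)(C)[C:2]#[CH:3]>>CC(C)(C)[C:2]1=[CH:3][CH2:9][N:6]=[C:1]1C`

`C[C:1]#[N+:6][CH2-:9].CC[C:2]#[CH:3]>>CC[C:2]1=[CH:3][CH2:9][N:6]=[C:1]1C`

The two reactions drawn here belong to one class: read from left to right, each is a 1,3-dipolar cycloaddition of a nitrile ylide to an alkyne.

The single change between the two structures lies in the alkyne: the tert-butyl member carries a tert-butyl group on C2, where the ethyl member carries an ethyl group. The rest of the drawing is shared. The nitrile ylide is the same molecule in each reaction, with C1, N6 and C9 in a row, a methyl group on C1, a formal positive charge on N6 and a formal negative charge on C9, a methylene end. Each alkyne is terminal: C3 bears a hydrogen atom and C2 bears the varied group. In both reactions two bonds form, C1-C2 and C9-C3, and no drawn bond breaks. C2-C3, a triple bond in the alkyne, is a double bond in the product, and so is C1-N6, drawn as a triple bond in the nitrile ylide. The varied group stands directly on C2, an atom that gains a bond. The tert-butyl group is joined to C2 through a carbon bearing three methyl groups, the ethyl group through a methylene carbon. Each product is a neutral five-membered ring of C1, C2, C3, C9 and N6, with the methyl group on C1 and the varied group on the neighbouring ring atom C2.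

The barriers are given in electronic energy, in the gas phase; gaps of 1.0 kcal/mol or less are left uncalled; the two barriers have the same kind of zero: the separated molecules; the geometries come from B3LYP-D3(BJ)/def2-SVP for both levels. At B3LYP/def2-SVP the calculation gives 13.3 kcal/mol for the tert-butyl member and 11.8 kcal/mol for the ethyl member; the gap is 1.5 kcal/mol, and the lower barrier is the ethyl member's. At B3LYP-D3(BJ)/def2-SVP one finds a barrier of 6.3 kcal/mol for the tert-butyl member and of 6.4 kcal/mol for the ethyl member; the gap, 0.1 kcal/mol, is too close to call. The tert-butyl member's barrier moves by -7.0 kcal/mol from B3LYP/def2-SVP to B3LYP-D3(BJ)/def2-SVP, the ethyl member's by -5.4 kcal/mol; the gap between the two, counted as the ethyl member's barrier less the tert-butyl member's, changes from -1.5 kcal/mol to +0.1 kcal/mol, by 1.6 kcal/mol. Over 242 counted pairs, made of 245 reactions of this class, the sizes of the moves have these medians: 5.9 kcal/mol for a barrier, 0.7 kcal/mol for a gap; for eight of ten gaps the move is 2.1 kcal/mol or less; taken over the 137 pairs whose gap is called at B3LYP/def2-SVP: the same order at B3LYP-D3(BJ)/def2-SVP in 104, the other order in 15, too close to call in 18; this pair is one of those counted. Where a further pair of the class comes in, the gap at B3LYP/def2-SVP carries over to B3LYP-D3(BJ)/def2-SVP as it is, within 2.1 kcal/mol in eight cases of ten; a single barrier is another matter: its median move, 5.9 kcal/mol, is at least twice the gap's, 0.7 kcal/mol; these numbers leave aside how near either level comes to the truth. For this pair the gap's move is 1.6 kcal/mol: within the 2.1 kcal/mol that covers eight cases of ten; the ethyl member has the lower barrier at B3LYP/def2-SVP; at B3LYP-D3(BJ)/def2-SVP the two are too close to call.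

How often such an estimate holds was counted on some computed cases of the class; for further cases it may hold less often.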